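`COC(=O)O[C:5]1=[CH:8][CH:9]=[CH:1][C@@:3]1(C)[CH:6]=O`

The reactant is built on a five-membered carbon ring. Its one saturated ring atom is C3, which carries a methyl group and the formyl carbon C6. One ring neighbour of C3 is C1, which bears one hydrogen and is joined by a double bond to C9. The other neighbour is C5, which bears the oxygen of the methyl carbonate group and is joined by a double bond to C8. The reaction as drawn is `COC(=O)O[C:5]1=[CH:8][CH:9]=[CH:1][C@@:3]1(C)[CH:6]=O>>COC(=O)O[C:5]1=[C:3](C)[C@H:1]([CH:6]=O)[CH:9]=[CH:8]1`. In the product, the formyl carbon stands on C1, which keeps its hydrogen, and the methyl group stays on C3. The bond C6-C1 forms. The bond C6-C3 breaks. In the same step, C3-C5 rises to a double bond and C9-C8 rises to a double bond, while C1-C9 drops to a single bond and C8-C5 drops to a single bond. The step drawn here, read from left to right, is a [1,5]-sigmatropic shift of an acyl group around a cyclopentadiene ring.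

How much does the passage between these two structures cost? And what number does one and the same saddle point carry in each kind of energy? For the discussion that opens here, unless something else is named, barriers are counted from the reactant at its lowest located minimum and given in electronic energy, in the gas phase, at ωB97M-V/def2-TZVP//B3LYP-D3(BJ)/def2-SVP. For the bare electronic energy, the calculation finds a 15.3 kcal/mol barrier at ωB97M-V/def2-TZVP//B3LYP-D3(BJ)/def2-SVP in the gas phase, in electronic energy, above the reactant at its lowest located minimum.

Including the zero-point energy for the same two structures brings a 14.2 kcal/mol barrier at ωB97M-V/def2-TZVP//B3LYP-D3(BJ)/def2-SVP in the gas phase, in electronic energy with zero-point energy, above the reactant at its lowest located minimum. At B3LYP-D3(BJ)/def2-SVP in the gas phase, electronic energy with zero-point energy in place of electronic energy lowers the barrier, counted from the reactant at its lowest located minimum, by 1.1 kcal/mol.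

The enthalpy of activation is the heat taken up at constant pressure in carrying the reactant to the transition state. For this quantity, the computed figure is a 14.0 kcal/mol barrier at ωB97M-V/def2-TZVP//B3LYP-D3(BJ)/def2-SVP in the gas phase, in enthalpy, above the reactant at its lowest located minimum. At B3LYP-D3(BJ)/def2-SVP in the gas phase, enthalpy in place of electronic energy lowers the barrier, counted from the reactant at its lowest located minimum, by 1.3 kcal/mol.

Free energy is the next kind to place, and the saddle point then stands at a 13.7 kcal/mol barrier at ωB97M-V/def2-TZVP//B3LYP-D3(BJ)/def2-SVP in the gas phase, in free energy (harmonic, 1 atm), above the reactant at its lowest located minimum. At B3LYP-D3(BJ)/def2-SVP in the gas phase, free energy (harmonic, 1 atm) in place of electronic energy lowers the barrier, counted from the reactant at its lowest located minimum, by 1.6 kcal/mol.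

The treatment of the low modes is a further setting, and it gives a 14.1 kcal/mol barrier at ωB97M-V/def2-TZVP//B3LYP-D3(BJ)/def2-SVP in the gas phase, in free energy (low modes after Grimme, 1 atm), above the reactant at its lowest located minimum. At B3LYP-D3(BJ)/def2-SVP in the gas phase, free energy (low modes after Grimme, 1 atm) in place of electronic energy lowers the barrier, counted from the reactant at its lowest located minimum, by 1.2 kcal/mol.

The standard state remains. With the harmonic treatment, the optimised structures give a 13.7 kcal/mol barrier at ωB97M-V/def2-TZVP//B3LYP-D3(BJ)/def2-SVP in the gas phase, in free energy (harmonic, 1 M), above the reactant at its lowest located minimum. With the low modes treated as above, the figure is a 14.1 kcal/mol barrier at ωB97M-V/def2-TZVP//B3LYP-D3(BJ)/def2-SVP in the gas phase, in free energy (low modes after Grimme, 1 M), above the reactant at its lowest located minimum.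

Where does the step lead once the saddle point is passed? The step shows a -1.6 kcal/mol reaction energy at B3LYP-D3(BJ)/def2-SVP in the gas phase, in electronic energy, between the minima at the two ends of the path. It also shows a -1.9 kcal/mol reaction energy at ωB97M-V/def2-TZVP//B3LYP-D3(BJ)/def2-SVP in the gas phase, in electronic energy, between the minima at the two ends of the path.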